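The forecaster thought first of the four-membered ring in the starting material. The step as drawn is `CCOC(=O)[C:9]1=[CH:7][C:2](=O)[C@@H:4]1[Si](C)(C)C>>CCOC(=O)/[C:9]([CH:7]=[C:2]=O)=[CH:4]\[Si](C)(C)C`. The ring holds four carbons: C9 carries the ethyl ester group and is double-bonded to C7, C7 is joined to the ketone carbon C2, and C2 is joined to C4, which carries a hydrogen and the trimethylsilyl group and closes the ring back to C9. C2-C4 is the one bond drawn as breaking. The step drawn here, read from left to right, is an electrocyclic ring opening of a cyclobutenone to a vinylketene. On the right of the arrow, C2-C7 rises to a double bond, C9-C4 rises to a double bond, and C7-C9 drops to a single bond. The ester group stays on C9 and the trimethylsilyl group stays on C4, so the open chain runs from C4 through C9 and C7 to the ketene carbon C2.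

The forecaster started from the parent ring without these groups. It reasoned that a carbon-carbon sigma bond would have to be broken with little paid back at the transition state. The forecaster expected two features to ease that climb. The ester on C9 should extend the conjugation and support the developing pi system. The silyl group on C4 should weaken the breaking bond and help carry the partial radical or cationic character expected at that carbon during the twist. The forecaster concluded that the barrier would come in under that of the parent ring. It pictured the breaking bond at the transition state as stretched past its rest length and still short of broken. The forecaster assumed a distance between the bonded and the open geometries. It reasoned that the opening would be close to thermoneutral, with the relief of opening the ring balanced by a less stable ketene. The forecaster concluded that the transition state would be central.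

Now to the calculation, where energies are given in electronic energy at PBE0-D3(BJ)/def2-TZVP//B3LYP-D3(BJ)/def2-SVP in the gas phase, unless something else is named, and a barrier is counted from the minimum at the reactant end of the path. The path runs in one stage. How high is the climb? The computed path has a barrier in electronic energy above the minimum at the reactant end of the path at PBE0-D3(BJ)/def2-TZVP//B3LYP-D3(BJ)/def2-SVP in the gas phase that comes to 25.8 kcal/mol. The blind forecast of 26.0 kcal/mol for the barrier in electronic energy above the minimum at the reactant end of the path at PBE0-D3(BJ)/def2-TZVP//B3LYP-D3(BJ)/def2-SVP in the gas phase lies 0.2 kcal/mol over the calculated value and counts as a hit. For the step as a whole the calculation has a -1.0 kcal/mol reaction energy in electronic energy between the minima at the two ends of the path at PBE0-D3(BJ)/def2-TZVP//B3LYP-D3(BJ)/def2-SVP in the gas phase.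

How far has the ring bond stretched at the top? The optimised structures have C2-C4 measuring 1.57 Å at the reactant end of the path and C2-C4 measuring 2.10 Å at the transition state. The forecast of 2.10 Å for C2-C4 is exactly the calculated value and counts as a hit.

What does the transition state look like, seen through its bonds? Here by bond order is meant the Wiberg bond order in the IAO basis, by charge the IAO charge, at B3LYP-D3(BJ)/def2-SVP. The breaking bond comes out with C2-C4 with a bond order of 0.44 at the transition state, and C2-C4 stands at 55% of its change in bond order. The carbon framework around it shows C2-C7 with a bond order of 1.31, C9-C4 with a bond order of 1.28 and C7-C9 with a bond order of 1.42. The blind forecast that the transition state would be central holds: this is a central transition state.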